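Bonds to make and break, read off `N#C/[CH:7]=[CH:4]/[CH:6]=[CH2:8].c1coc([C:5](c2ccco2)=[S:3])c1>>N#C[C@H:7]1[CH:4]=[CH:6][CH2:8][S:3][C:5]1(c1ccco1)c1ccco1`: C7-C5 forms, C8-S3 forms, C7-C4 drops to a single bond, C6-C8 drops to a single bond, C5-S3 drops to a single bond, and C4-C6 rises to a double bond.

The step drawn here, read from left to right, is a hetero-Diels-Alder reaction of a diene with a thiocarbonyl compound.

The diene is `[CH2:8]=[CH:6]/[CH:4]=[CH:7]/C#N`, an open chain of four carbons in the order C7, C4, C6, C8. C7, at one end, carries the cyano group and one hydrogen. C8, at the other end, is a methylene end with two hydrogens. C4 and C6, the inner pair, carry one hydrogen each.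

The thiocarbonyl partner is `[S:3]=[C:5](c1ccco1)c1ccco1`. Here C5 is double-bonded to S3, and S3 carries no further substituent. C5 also carries two furan rings, each joined through the ring carbon next to the ring oxygen, so C5 has no hydrogen.

The new feature of `N#C[C@H:7]1[CH:4]=[CH:6][CH2:8][S:3][C:5]1(c1ccco1)c1ccco1` is a six-membered ring of five carbons and one sulfur. In it C7 bears the cyano group, one hydrogen, C4 and C5, and is drawn as a stereocentre with one defined configuration. C5 bears S3, C7 and both furan rings. S3 is bonded to C5 and C8.

Both barriers count from the separated molecules, at B3LYP-D3(BJ)/def2-SVP, with geometries and harmonic frequencies of that level, as ideal gases at 298.15 K and 1 atm each; in this class two molecules meet at the saddle point. From electronic to Gibbs free energy a barrier adds three changes: zero-point energy, thermal enthalpy, and entropy times minus the temperature. The electronic barrier of this step, 3.4 kcal/mol, becomes 19.2 kcal/mol in free energy: the correction amounts to +15.8 kcal/mol. The entropy term alone comes to +15.4 kcal/mol: at the saddle point two molecules move as one unit, and free motion has turned into vibration. 148 steps of the class are counted: their median correction is +14.7 kcal/mol, and four of five run from +13.8 kcal/mol to +15.8 kcal/mol; this step's correction lies at the upper end of that range. The rule to carry over: electronic barrier plus 14.7 kcal/mol gives the barrier in free energy, within 1.1 kcal/mol for at least four in five counted steps. On this step the rule predicts 18.1 kcal/mol, the calculation finds 19.2 kcal/mol, 1.1 kcal/mol away, inside the margin.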